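The acetyl member: `CC(=O)[CH:5]=[N+:1]=[N-:9].COC[C:6]#[N:4]>>COC[C:6]1=[N:4][N:9]=[N:1][C@@H:5]1C(C)=O`. The hydrogen member: `[CH2:5]=[N+:1]=[N-:9].COC[C:6]#[N:4]>>COC[C:6]1=[N:4][N:9]=[N:1][CH2:5]1`. The two reactions drawn here belong to one class: read from left to right, each is a 1,3-dipolar cycloaddition of a diazo compound to a cyano group.

The two reactions differ at one position, the group on C5: an acetyl group in the acetyl member, a hydrogen atom in the hydrogen member. The acetyl member starts from diazoacetone, the hydrogen member from diazomethane. In each diazo group, C5 is bonded to N1, which carries the formal positive charge, and N1 is bonded to the terminal nitrogen N9, which carries the formal negative charge. The partner in both reactions is methoxyacetonitrile, whose cyano group C6-N4 bears a methoxymethyl group on C6. The bond changes are the same in both reactions. Two new bonds form, C5-C6 and N9-N4, and no bond is drawn as breaking. C5-N1 drops to a single bond. C6-N4 is triple in the partner and double in the product. N1-N9 is drawn double on both sides. The varied group thus stands on an atom that takes up a new bond, with the carbonyl carbon of the acetyl group attached directly to C5. Each product is a neutral five-membered ring of C5, N1, N9, N4 and C6. C5 is its saturated carbon, bearing one hydrogen atom and the acetyl group in the acetyl member and two hydrogen atoms in the hydrogen member.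

The geometries come from B3LYP-D3(BJ)/def2-SVP for both kinds of energy, the harmonic frequencies from the same level; all barriers here come from one level, B3LYP-D3(BJ)/def2-SVP, in the gas phase; gaps of 1.0 kcal/mol or less are left uncalled; both members' barriers are counted from the separated molecules; 298.15 K and 1 atm, ideal gas, are the conditions of the free energies; the free energy, unlike the electronic energy, counts that two separate molecules give up free motion to reach one saddle point. In electronic energy one finds a barrier of 19.1 kcal/mol for the acetyl member and of 14.1 kcal/mol for the hydrogen member; between the two lies a gap of 5.0 kcal/mol, the hydrogen member being the lower. The acetyl member comes to a barrier of 32.9 kcal/mol in free energy, the hydrogen member to one of 27.3 kcal/mol: the hydrogen member has the lower barrier, by 5.6 kcal/mol. From electronic energy to free energy the acetyl member's barrier moves by +13.8 kcal/mol and the hydrogen member's by +13.2 kcal/mol; the hydrogen member's barrier less the acetyl member's makes a gap of -5.0 kcal/mol before the change and of -5.6 kcal/mol after, a move of 0.6 kcal/mol. Across 32 counted pairs of 31 reactions in this class, the median size of a barrier's move is 13.7 kcal/mol, that of a gap's move 0.7 kcal/mol; 1.2 kcal/mol or less is the move of eight gaps in ten; among the 23 pairs with a called gap in electronic energy the order is the same in free energy for 17, the other way round for none and too close to call for 6; the count takes in this pair too. As for a further pair of this class, take the gap in electronic energy as the estimate of the gap in free energy, usually to within 1.2 kcal/mol; the barriers themselves move at least twice as far: 13.7 kcal/mol in the median against 0.7 kcal/mol; the 1.2 kcal/mol comes from the spread of the gaps' moves and says nothing of the error of the harmonic treatment. With 0.6 kcal/mol, the move of this pair's gap lies within the allowance of 1.2 kcal/mol; the hydrogen member has the lower barrier in electronic energy and in free energy alike: the order holds.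

How often such an estimate holds was counted on some computed cases of the class; for further cases it may hold less often.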